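Which bonds change in `C1CCC(/[CH:3]=[CH:2]\[CH2:1][SiH3:5])C1>>C1CCC([C@H:3]([SiH3:5])[CH:2]=[CH2:1])C1`?

Si5-C3 is the bond that has to be made, and Si5-C1 is the bond that has to be broken. The step drawn here, read from left to right, is a 1,3-silyl shift of an allylsilane. The reactant is built on a ring of five carbons. One ring carbon carries a chain of three carbons, starting at C3. C3 is double-bonded to C2, and the ring and C1 stand cis across that double bond. C2 is joined to C1, a methylene carbon bearing Si5, a silicon with three hydrogens. In the product, C2-C3 drops to a single bond and C1-C2 rises to a double bond, with C1 as its methylene end. C3 now has four different partners: a hydrogen, Si5, C2 and the ring carbon. The product is drawn with a defined configuration at this stereocentre.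

The energies are electronic, in the gas phase; a reaction energy is the difference between the reactant and the product, each at its lowest located minimum; one set of geometries, optimised at B3LYP-D3(BJ)/def2-SVP, serves both levels. For this step the calculation gives a reaction energy of 4.6 kcal/mol at B3LYP/def2-SVP and of 3.3 kcal/mol at B3LYP-D3(BJ)/def2-SVP: a shift of -1.3 kcal/mol. For this class (227 counted steps), shifts run from -2.8 kcal/mol to -0.7 kcal/mol in eight cases of ten, with a median of -2.0 kcal/mol; among those counted, this step lies inside that span. With a further step of this class in hand, the estimate of the reaction energy at B3LYP-D3(BJ)/def2-SVP is the value at B3LYP/def2-SVP less 2.0 kcal/mol, usually to within 1.3 kcal/mol, as far as that span reaches from the median; the margin is on the shift between the two levels alone, not on how accurate either level is. Applied to this step, the rule turns 4.6 kcal/mol into 2.6 kcal/mol (less 2.0 kcal/mol); the calculation at B3LYP-D3(BJ)/def2-SVP has 3.3 kcal/mol; 0.7 kcal/mol apart, inside the margin.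

How often such an estimate holds was counted on some computed cases of the class; for further cases it may hold less often.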